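`c1ccccc1-c1n[n:11][c:2]([n:7]1-[c:4]1ccccc1)-[c:5]1[c:3]([o:1]c[n:10]1)-[c:9]1[cH:6]ccc(OCC(=O)O)[cH:8]1`

The bond C5-C2 is the part that moves, and it links an oxazole ring to a triazole ring.

`c1ccccc1-c1n[n:11][c:2]([n:7]1-[c:4]1ccccc1)-[c:5]1[c:3]([o:1]c[n:10]1)-[c:9]1[cH:6]ccc(OCC(=O)O)[cH:8]1`

No bond forms or breaks: this is the passage of two joined aromatic rings through a common plane. Around C5-C2, N10 is bare, C3 bears an aryl ring, N11 is bare and N7 bears an aryl ring. The aryl ring on C3 is attached at C9 and holds an acid chain, joined through oxygen, at the position meta to C9; H8 sits on the ring carbon between C9 and that position. C4 is the first carbon of the phenyl ring on N7, and a second phenyl ring sits on the triazole carbon bonded to N7. Both energies and geometries rest on OrbMol v2, a neural network potential. In the flat form C3 lines up with N11, and N10 with N7.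

The forecaster reasoned that two five-membered rings splay their flanking substituents apart and leave more room around the moving bond than a six-membered biaryl would, though the aryl on C3 and the phenyl on N7 remained large neighbours. The forecaster took this flat form to be the better of the two, with each large group beside a bare nitrogen lone pair, N11 for the aryl and N10 for the phenyl, and no substituent meeting another directly. Flattening still seemed to carry costs: H8 and its ring had to press towards N11, and the aryl on C3 was thought likely to rotate further out of the oxazole plane in relief. The phenyl on N7 was pictured as staying nearly perpendicular to the triazole, with C4 close to N10, whose lone pair repelled the phenyl's electron cloud a little. A weak contact between H8 and N11 and some gain in conjugation across C5-C2 were counted as partial repayment. At the start the forecaster pictured the two rings as clearly twisted, which let the aryl and the phenyl lie loosely offset and face to face, with a stabilising attraction that disappeared at the plane. The acid side chain was judged a remote spectator, and with the flanking groups free to relax the barrier was put as small.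

The potential was fitted to ωB97M-V with def2-TZVPD. The path was followed from the outset, over the top, to the finish. The scale is gas-phase electronic energy, from the first minimum. The path crosses a 3.8 kcal/mol barrier. The path was followed from one initial conformer. The step ends 1.0 kcal/mol above its start, with a return barrier of 2.8 kcal/mol. On the barrier the forecaster offered 3.0 kcal/mol, which is 0.8 kcal/mol too low.

At the top the angle between the two ring planes comes to 6°; it is about 70° at the outset and about 50° at the finish. The guess for the twist at the start, 45°, lay about 25° too narrow. At the top the torsion angle C3-C5-C2-N7 comes to 174°. At the outset the angle C5-C2-N7 is 122°, at the top 125°, at the finish 123°. At the top, where C3 meets N11, H8···N11 is down to 2.15 Å, and where N10 passes N7, N10···C4 closes to 2.90 Å at the top. The group joined through C9-C3 turns as well. A second flat form, C3 beside N7, was left out.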